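`CC(=O)Oc1cccc[c:8]1[O:7]/[C:9](C)=[N:3]/C`

Which bonds have to be made and broken at C8, N3, O7 and C9 in `CC(=O)Oc1cccc[c:8]1[O:7]/[C:9](C)=[N:3]/C>>CC(=O)Oc1cccc[c:8]1[N:3](C)[C:9](C)=[O:7]`, and what barrier does this step have? The step drawn here, read from left to right, is a Chapman rearrangement. The bond to be made is C8-N3, and the bond to be broken is C8-O7. These two bonds share one atom, C8, a carbon of the benzene ring. The reactant is an aryl imidate. In it, C8 bears O7, and O7 is joined on its other side to C9. C9 carries a methyl group and stands in a double bond to N3, and N3 carries a methyl group of its own. The reacting atoms thus form the chain C8, O7, C9, N3, whose two ends become bonded to each other. In the same step, O7-C9 rises to a double bond and C9-N3 drops to a single bond. The reactant and the product are isomers, and neither carries a formal charge. The ring carbon next to C8 bears an acetoxy group, joined to the ring through its ester oxygen, and the other four ring carbons each bear a hydrogen. The acetoxy group carries no labels, and it is drawn with the same bonds on both sides of the arrow. What is new in the product is a tertiary amide: N3 bears the ring carbon C8, its methyl group and C9, and C9 bears its methyl group and O7 as a carbonyl oxygen. In this class one molecule passes through the saddle point; level, geometries and harmonic frequencies: B3LYP-D3(BJ)/def2-SVP, gas phase; both barriers count from the reactant at its lowest located minimum. Added here is the change in zero-point energy, the energy that a molecule's vibrations keep even at absolute zero. In electronic energy 39.7 kcal/mol, with zero-point energy 38.2 kcal/mol: this reaction's correction comes to -1.5 kcal/mol. Four in five of 127 counted reactions of the class show a correction from -1.9 kcal/mol to -1.4 kcal/mol, median -1.7 kcal/mol. Taking 1.7 kcal/mol off the electronic barrier of each of these reactions gave the one with zero-point energy to within 0.3 kcal/mol in at least four cases in five: the margin to keep. 39.7 kcal/mol less 1.7 kcal/mol leaves 38.0 kcal/mol; computed: 38.2 kcal/mol; the gap, 0.2 kcal/mol, lies inside the margin.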